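`C[C@@:5]12CC[C@@H:4]([N:1]=[N:2]1)[N:6]=[N:8]2>>C[C:5]1=[N:2][N:1]=[CH:4]CC1.[N:6]#[N:8]`

`C[C@:5]12C[C@@H]([N+](=O)[O-])[C@H:4]([N:1]=[N:2]1)[N:6]=[N:8]2>>C[C:5]1=[N:2][N:1]=[CH:4][C@H]([N+](=O)[O-])C1.[N:6]#[N:8]`

As drawn, from left to right, either reaction is a retro-Diels-Alder loss of dinitrogen from the bridged adduct of an azine and an alkene or allene.

One swap separates the two structures: a hydrogen on the two-carbon bridge of the hydrogen member is a nitro group in the nitro member. Each reactant is a bicyclic cage with bridgeheads C5 and C4. C5 carries a methyl group, C4 a hydrogen. Three bridges join them: N2 and N1, doubly bonded to each other; N8 and N6, also doubly bonded; and a two-carbon chain. In the hydrogen member that chain is two methylene groups. In the nitro member the chain carbon bonded directly to C4 bears the nitro group, and the carbon bonded to C5 stays a methylene. So the group sits next to C4, a bridgehead that has a bond break, on a carbon whose own bonds stay intact as drawn. In both members two bonds break, C5-N8 and N6-C4, and no new bond forms between separate atoms. N8-N6 rises to a triple bond, C5-N2 and C4-N1 each rise to a double bond, and N1-N2 drops to a single bond. The products are dinitrogen, from N6 and N8, and a six-membered ring of C5, N2, N1, C4 and the two chain carbons, which in the nitro member keeps the nitro group on the carbon next to C4.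

Each structure is optimised at B3LYP-D3(BJ)/def2-SVP, and the harmonic frequencies are computed on it at the same level; every barrier below is computed at B3LYP-D3(BJ)/def2-SVP in the gas phase; two barriers that lie 1.0 kcal/mol or less apart count as too close to call; both members' barriers are counted from the reactant at its lowest located minimum; a free energy here means 298.15 K and an ideal gas at 1 atm for every molecule.

The hydrogen member's barrier stands at 9.8 kcal/mol and the nitro member's at 8.3 kcal/mol in electronic energy; the nitro member's is the lower by 1.5 kcal/mol.

In free energy, the hydrogen member has a barrier of 7.6 kcal/mol and the nitro member one of 6.3 kcal/mol, a gap of 1.3 kcal/mol with the nitro member as the lower.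

With the change of the kind of energy the hydrogen member's barrier moves by -2.2 kcal/mol and the nitro member's by -2.0 kcal/mol; the gap between the two, counted as the nitro member's barrier less the hydrogen member's, changes from -1.5 kcal/mol to -1.3 kcal/mol, by 0.2 kcal/mol.

Over 416 counted pairs, made of 385 reactions of this class, 2.2 kcal/mol is the median size of a barrier's move and 0.1 kcal/mol that of a gap's; eight of ten gaps move by 0.3 kcal/mol or less; the order that is called in electronic energy, in 71 pairs, stands in free energy in 44, is turned round in none and is too close to call in 27; the class's count takes in this pair too.

If a further pair of this class is in question, what the gap is in electronic energy serves as the estimate in free energy, and eight of ten stay within 0.3 kcal/mol of that; the barriers themselves move at least twice as far: 2.2 kcal/mol in the median against 0.1 kcal/mol; how true the harmonic treatment is lies outside these numbers.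

With 0.2 kcal/mol, the move of this pair's gap lies within the allowance of 0.3 kcal/mol; the pair's order holds: the nitro member has the lower barrier in electronic energy and in free energy.

How often such an estimate holds was counted on some computed cases of the class; for further cases it may hold less often.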